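`C[N:6](C)C.C1CC[CH:8]([Br:3])C1`

Three methyl groups sit on the nitrogen N6 of `CN(C)C`. The second partner, `[Br:3][CH:8]1CCCC1`, contains a five-membered carbon ring. On that ring C8 carries Br3 and one hydrogen, and two ring methylene carbons flank it. The reaction as drawn is `C[N:6](C)C.C1CC[CH:8]([Br:3])C1>>C[N+:6](C)(C)[CH:8]1CCCC1.[Br-:3]`. The step drawn here, read from left to right, is a Menshutkin reaction (an amine with an alkyl halide). Two bonds are involved: N6-C8 forms and C8-Br3 breaks. N6 ends with a formal positive charge, and Br3 leaves as the bromide anion.

The forecaster pictured N6 attacking C8 from the side opposite Br3. It reasoned that N6-C8 and C8-Br3 would change in one continuous motion, with one transition state and no intermediate. The forecaster reasoned that the ring carbons flanking C8 would hinder the approach of N6 and that the methyl groups on N6 would raise the barrier further. Bromide should leave readily, and a polar medium should lower the barrier. The forecaster expected a barrier typical of a tertiary amine attacking a secondary bromide. The forecaster reasoned that C8-Br3 would stretch before N6-C8 was substantially made, since bromine would leave as a heavy, polarizable group. The forecaster judged that the transition state would be central, since the ion pair should lie not far in energy from the complex.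

Energies are given in electronic energy at B3LYP-D3(BJ)/ma-def2-SVP (with p functions on hydrogen) in a conductor-like polarizable continuum model of acetonitrile, unless something else is named, and a barrier is counted from the complex of the two partners; the geometries were optimised in that medium too. The bond orders are of Wiberg's kind, in the IAO basis and the charges are IAO charges. The two bonds to watch are N6-C8 and C8-Br3: at 3% of the stretch of the path in which the bonds change the electronic energy at B3LYP-D3(BJ)/ma-def2-SVP (with p functions on hydrogen) in a conductor-like polarizable continuum model of acetonitrile is 3.6 kcal/mol above the complex of the two partners, with N6-C8 at 2.92 Å (bond order 0.03), C8-Br3 at 2.21 Å (0.80). Where does the transition state lie? The transition state lies at 36% of the stretch of the path in which the bonds change. The blind forecast that the transition state would be central does not hold: judged by how far the bond changes have come, the transition state is early. The climb to the saddle point is a 9.3 kcal/mol barrier in electronic energy above the complex of the two partners at B3LYP-D3(BJ)/ma-def2-SVP (with p functions on hydrogen) in a conductor-like polarizable continuum model of acetonitrile. The same saddle-point geometry carries a 15.0 kcal/mol barrier in electronic energy above the complex of the two partners at ωB97M-V/def2-TZVP//B3LYP-D3(BJ)/ma-def2-SVP (with p functions on hydrogen) in a conductor-like polarizable continuum model of acetonitrile. For the height of the climb, the blind forecast of 24.0 kcal/mol for the barrier in electronic energy above the complex of the two partners at B3LYP-D3(BJ)/ma-def2-SVP (with p functions on hydrogen) in a conductor-like polarizable continuum model of acetonitrile lies 14.7 kcal/mol over the calculated value.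

Do N6-C8 and C8-Br3 change together or one after the other? C8-Br3 reaches half of its change at 35% of the stretch of the path in which the bonds change, and N6-C8 reaches half of its change at 61% of that stretch. The blind forecast that C8-Br3 would change before N6-C8 along the path holds: along the path C8-Br3 changes before N6-C8. For the shape of the path, the forecast that the path would run in one stage holds: the path has a single stage. The atoms to look at next are C8, N6 and Br3: at 76% of the stretch of the path in which the bonds change the electronic energy at B3LYP-D3(BJ)/ma-def2-SVP (with p functions on hydrogen) in a conductor-like polarizable continuum model of acetonitrile is 2.4 kcal/mol below the complex of the two partners, with N6-C8 at 2.04 Å (bond order 0.61), C8-Br3 at 3.01 Å (0.06). The point at 76% of that stretch is not the path's end: its energy stands 26.0 kcal/mol above the minimum at the product end of the path. The calculation gives a reaction energy of -28.4 kcal/mol in electronic energy between the minima at the two ends of the path at B3LYP-D3(BJ)/ma-def2-SVP (with p functions on hydrogen) in a conductor-like polarizable continuum model of acetonitrile. At this level the ion pair lies lower in energy, relative to the complex, than the forecaster expected.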